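`[H]/N=[CH:6]\[N:4](C)[CH:2]=[C:5]=N`

Which bonds have to be made and broken between C6, C2, N4 and C5 in `[H]/N=[CH:6]\[N:4](C)[CH:2]=[C:5]=N>>[H]/N=[C:5]1/[CH:2](/[CH:6]=N\[H])[N:4]1C`?

What changes in this step is this: a carbon-carbon bond forms, a carbon-nitrogen bond forms, a carbon-nitrogen bond breaks and a carbon-carbon double bond becomes a single bond; the class of this step holds steps that start from one molecule, taken from two public data sets and computed anew, that share one pattern of such changes with it. For the class it counts which bonds change and which of them share an atom, nothing else in the molecule; no member has more than 10 non-hydrogen atoms.

What does the reactant hold at these four atoms? It is an open chain branching at N4. Three carbons are attached to N4: a methyl group, C6 and C2. C6 bears one hydrogen and a double bond to an imine nitrogen, which bears a hydrogen of its own. C2 bears one hydrogen and a double bond to C5. C5 has a second double bond, to a terminal nitrogen that also bears a hydrogen, and this gives a cumulated chain of C2, C5 and that nitrogen.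

Which labelled bonds change? C6-C2 forms and N4-C5 forms. N4-C6 breaks. C2-C5 drops to a single bond.

What shape do the reacting atoms take at the saddle point? There, C6, C2, C5 and N4 form a ring of four atoms.

What is new in the product? It has a three-membered ring of N4, C2 and C5. Outside this ring, C2 bears one hydrogen and the imine carbon C6, C5 bears a double bond to its nitrogen, and N4 bears the methyl group.

B3LYP-D3(BJ)/def2-SVP, gas phase, for energies, geometries and harmonic frequencies alike; in this class one molecule passes through the saddle point, and both barriers count from the minimum at the reactant end of the path. Vibrations keep half a quantum each even at absolute zero: the zero-point energy; its change on the way to the saddle point goes into the barrier. For this step the calculation gives 74.1 kcal/mol in electronic energy and 72.3 kcal/mol with zero-point energy: its correction is -1.8 kcal/mol. 180 steps counted for the class: a median correction of -2.0 kcal/mol, four in five between -3.8 kcal/mol and -1.2 kcal/mol; this step's correction lies inside that range. On a further step of the class take 2.0 kcal/mol off the electronic barrier and keep a margin of 1.8 kcal/mol: that held in at least four of five counted steps. On this step the rule predicts 72.1 kcal/mol, the calculation finds 72.3 kcal/mol, 0.2 kcal/mol away, inside the margin.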